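`N[C:8](=O)/[C:2]([OH:6])=[CH:3]/O`

A: The bonds change in a ring of three atoms: C2, C3 and C8. In the reactant `N[C:8](=O)/[C:2]([OH:6])=[CH:3]/O` the amide carbon C8 is attached to C2, the alkene carbon that also carries the hydroxyl oxygen O6. C3 is the other alkene carbon, with a hydrogen and a hydroxyl group of its own.

B: And the product?

A: `[H]/[O+:6]=[C-:2]\[CH:3](O)[C:8](N)=O`. The amide group now stands on C3. So C8-C3 forms and C8-C2 breaks, a shift of the whole amide group from one carbon to its neighbour. As drawn, C2 ends up with a formal negative charge and only two neighbours, C3 and O6, and O6 carries a formal positive charge.

B: The drawing also changes the other two bonds at C2.

A: Yes. C2-C3 drops to a single bond, and C2-O6 rises to a double bond.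

B: Then my questions. How high does the energy go while C8 sits between two carbons? Where on the path does the transition state lie? And does all this happen in a single sweep or in separate episodes?

A: Conventions, so that the numbers can be read: the level is B3LYP-D3(BJ)/def2-SVP in the gas phase and the energies are given in electronic energy, unless something else is named; a barrier is counted from the minimum at the reactant end of the path. Also, by bond order is meant the Wiberg bond order in the IAO basis, by charge the IAO charge.

B: Start near the reactant end. Where does C8 stand relative to its two partners there?

A: The calculation gives a point for that: 26% into the stretch of the path in which the bonds change, the electronic energy at B3LYP-D3(BJ)/def2-SVP in the gas phase stands at 43.9 kcal/mol above the minimum at the reactant end of the path; C8-C3 is 2.11 Å long (bond order 0.11), C8-C2 is 1.56 Å long (0.90).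

B: Now look at the top of the path, again at the two distances from C8 and the two bond orders.

A: 67% into that stretch the energy stands at 69.0 kcal/mol; C8-C3 is 1.81 Å long (bond order 0.52), C8-C2 is 1.94 Å long (0.39).

B: Is that point the saddle itself?

A: In the calculation, the transition state comes at 67% of the stretch of the path in which the bonds change. As for its character, judged by how far the bond changes have come, the transition state is central.

B: And the episodes I asked about?

A: On that the calculation finds that along the path the bonds change in one stage.

B: Can each of the two bonds at C8 be given a midpoint of its own?

A: For the new bond, C8-C3 reaches half of its change at 63% of the stretch of the path in which the bonds change. For the old one, C8-C2 reaches half of its change at 61% of that stretch.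

B: That leaves the height of the climb as one figure.

A: The path's own level yields a 69.0 kcal/mol barrier in electronic energy above the minimum at the reactant end of the path at B3LYP-D3(BJ)/def2-SVP in the gas phase.

B: Is there a second opinion on the same geometries?

A: Single points on them give a 66.6 kcal/mol barrier in electronic energy above the minimum at the reactant end of the path at ωB97M-V/def2-TZVP//B3LYP-D3(BJ)/def2-SVP in the gas phase.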